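What does this step do to its atoms, and how does it stand in its class? In `CC[C:2](C)=[N+:3]=[N-:9].C[CH:1]=[CH2:8]>>CC[C@:2]1(C)[N:3]=[N:9][C@@H:1](C)[CH2:8]1`, C2 of the diazo compound carries a methyl group and an ethyl group and is double-bonded to N3, which bears the positive formal charge, and N3 is joined to the terminal N9, which bears the negative one. In the alkene, propene, C1 carries a methyl group and one hydrogen, and C8 is a methylene end. The step drawn here, read from left to right, is a 1,3-dipolar cycloaddition of a diazo compound to an alkene. Two bonds form: C2-C8 joins the diazo carbon to the methylene end, and N9-C1 joins the terminal nitrogen to the alkene carbon that bears the methyl group. C2-N3 drops to a single bond, and C8-C1 drops to a single bond. The product is a neutral five-membered ring of C2, N3, N9, C1 and C8, with a double bond between the two nitrogens. C2 and C1 are stereocentres in it, with the configurations as drawn. By reaction energy is meant the difference between the separate, relaxed molecules of the two sides; both levels are run on one set of geometries, from B3LYP-D3(BJ)/def2-SVP; all energies are electronic energies in the gas phase. From M06-2X/def2-TZVP to ωB97M-V/def2-TZVP this step's reaction energy goes from -40.7 kcal/mol to -44.5 kcal/mol: the reaction energy shifts by -3.8 kcal/mol. For this class (719 counted steps), the median shift is -4.3 kcal/mol, with eight of ten between -4.9 kcal/mol and -3.6 kcal/mol; among those counted, this step lies inside that span. As to a further step of the class, the class's rule gives that step's reaction energy at ωB97M-V/def2-TZVP as the one at M06-2X/def2-TZVP less 4.3 kcal/mol, give or take 0.7 kcal/mol, as far as that span reaches from the median; the margin is on the shift between the two levels alone, not on how accurate either level is. Worked on this step, -40.7 kcal/mol less 4.3 kcal/mol makes -45.0 kcal/mol, against -44.5 kcal/mol at ωB97M-V/def2-TZVP, a gap of 0.5 kcal/mol, inside the margin.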